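In the reactant `CCOC(=O)[C@H:8]([C:4]#[CH:5])[O:1][CH:7]=[CH2:9]`, the carbon C8 carries four different neighbours: a hydrogen, the ethyl ester group, the terminal alkyne C4-C5 and the oxygen O1. That oxygen belongs to a vinyl ether, being joined on its other side to C7, which is doubly bonded to the methylene end C9. The ester therefore sits directly on one of the reacting atoms, while C5 and C9 each bear only hydrogen. Counting along the chain from C9 through C7, O1, C8 and C4 to C5 gives six atoms, with an unsaturated end on either side of the central O1-C8 single bond.

The product `CCOC(=O)[CH:8]=[C:4]=[CH:5][CH2:9][CH:7]=[O:1]` tells what has to happen. C9-C5 forms and O1-C8 breaks. C7-O1 rises to a double bond, which leaves an aldehyde, and C9-C7 drops to a single bond. C8-C4 rises to a double bond. The former triple bond C4-C5 is drawn double in the product, so that C8, C4 and C5 make up an allene that still carries the ester at C8. The whole change reads `CCOC(=O)[C@H:8]([C:4]#[CH:5])[O:1][CH:7]=[CH2:9]>>CCOC(=O)[CH:8]=[C:4]=[CH:5][CH2:9][CH:7]=[O:1]`. At the saddle point the reacting atoms form a ring of six atoms, with the ester carbonyl group s-cis to the forming C8-C4 double bond.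

The saddle point and the minima on both sides were optimised at B3LYP-D3(BJ)/def2-SVP; every other level enters as a single point on those structures. Two questions are open. How high is the barrier for this step? And what does each of the other levels make of it, and of the reaction energy?

As to convention, energies are given in electronic energy at B3LYP-D3(BJ)/def2-SVP in the gas phase, unless something else is named, and a barrier is counted from the reactant at its lowest located minimum. The geometry's own level yields a barrier in electronic energy above the reactant at its lowest located minimum at B3LYP-D3(BJ)/def2-SVP in the gas phase that comes to 26.2 kcal/mol. The step comes with a -29.1 kcal/mol reaction energy in electronic energy between the separate, relaxed molecules of the two sides at B3LYP-D3(BJ)/def2-SVP in the gas phase.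

The related level with the Pople basis set is taken next, and the result is a barrier in electronic energy above the reactant at its lowest located minimum at B3LYP/6-31G(d)//B3LYP-D3(BJ)/def2-SVP in the gas phase that comes to 24.8 kcal/mol. In terms of the shift, set against B3LYP-D3(BJ)/def2-SVP, B3LYP/6-31G(d)//B3LYP-D3(BJ)/def2-SVP lowers the barrier, counted from the reactant at its lowest located minimum, by 1.4 kcal/mol, both in electronic energy in the gas phase. For the energy of the step this level returns a -32.6 kcal/mol reaction energy in electronic energy between the separate, relaxed molecules of the two sides at B3LYP/6-31G(d)//B3LYP-D3(BJ)/def2-SVP in the gas phase.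

Next come the two levels of the second family, beginning with the basis set of the geometry. Set against B3LYP-D3(BJ)/def2-SVP, PBE0-D3(BJ)/def2-SVP//B3LYP-D3(BJ)/def2-SVP raises the barrier, counted from the reactant at its lowest located minimum, by 2.0 kcal/mol, both in electronic energy in the gas phase. With the triple-zeta basis set, set against B3LYP-D3(BJ)/def2-SVP, PBE0-D3(BJ)/def2-TZVP//B3LYP-D3(BJ)/def2-SVP raises the barrier, counted from the reactant at its lowest located minimum, by 1.1 kcal/mol, both in electronic energy in the gas phase.

The third family again appears with two basis sets. One of them leads to a barrier in electronic energy above the reactant at its lowest located minimum at M06-2X/6-31G(d)//B3LYP-D3(BJ)/def2-SVP in the gas phase that comes to 32.0 kcal/mol, alongside a -25.7 kcal/mol reaction energy in electronic energy between the separate, relaxed molecules of the two sides at M06-2X/6-31G(d)//B3LYP-D3(BJ)/def2-SVP in the gas phase. The other leads to a barrier in electronic energy above the reactant at its lowest located minimum at M06-2X/6-311+G(d,p)//B3LYP-D3(BJ)/def2-SVP in the gas phase that comes to 32.0 kcal/mol. Here set against B3LYP-D3(BJ)/def2-SVP, M06-2X/6-311+G(d,p)//B3LYP-D3(BJ)/def2-SVP raises the barrier, counted from the reactant at its lowest located minimum, by 5.8 kcal/mol, both in electronic energy in the gas phase.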